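In `[H]/N=[C:9]([O:3]C)/[C:4](C)=[C:8](\C)N>>C[O:3][C:8](C)(N)[C:4](C)=[C:9]=N`, the bond to be made is C8-O3 and the bond to be broken is C9-O3. In this step a carbon-oxygen bond forms, a carbon-oxygen bond breaks, a carbon-carbon single bond becomes a double bond and a carbon-carbon double bond becomes a single bond; the steps of its class, steps that start from one molecule, taken from two public data sets and computed anew, all share this pattern of bonds between the same elements. The sorting looks at the changing bonds and at which of them share an atom, at nothing beyond in the molecule; the members hold up to 10 non-hydrogen atoms. The reactant is built on an open chain of three carbons, C9, C4 and C8, with a double bond between C4 and C8 and another from C9 to an imine nitrogen that carries one hydrogen. C9 bears that nitrogen and O3, and O3 bears a methyl group, which makes C9 the central carbon of a methyl imidate. C4, the middle carbon of the chain, bears a methyl group. C8 bears a methyl group and an amino group, and with C4 it forms an enamine unit. The reaction is an isomerisation: one molecule carries the methoxy group from C9 to C8, the two ends of the chain. C4-C8 drops to a single bond, and C9-C4 rises to a double bond. At the saddle point the reacting atoms O3, C8, C4 and C9 form a ring of four atoms. In the product, a ketenimine, C8 is a saturated carbon bearing O3 and the amino group, and C9 stands between two double bonds, one to C4 and one to the nitrogen. Both barriers are electronic energies in the gas phase, counted from the minimum at the reactant end of the path, on geometries from B3LYP-D3(BJ)/def2-SVP. From B3LYP/def2-SVP to B3LYP-D3(BJ)/def2-SVP this step's barrier goes from 51.1 kcal/mol to 51.2 kcal/mol: by +0.1 kcal/mol. Eight of ten of the 302 steps of its class computed alike show a move between -1.1 kcal/mol and +0.2 kcal/mol, with a median of -0.4 kcal/mol: this step lies inside that span. The class's median move is small, -0.4 kcal/mol, so it is the allowance that counts; take the barrier at B3LYP/def2-SVP of a next step computed alike and add the median of its class; the barrier at B3LYP-D3(BJ)/def2-SVP should lie within 0.7 kcal/mol of that: eight of ten or more of the counted steps lay inside. This step's own barriers, 51.1 kcal/mol at B3LYP/def2-SVP and 51.2 kcal/mol at B3LYP-D3(BJ)/def2-SVP, differ by 0.1 kcal/mol; once the median is added the distance is 0.5 kcal/mol (the sum: 50.7 kcal/mol): within the allowance; on this step the median added makes the miss larger, not smaller. This step is one of the 302 steps counted.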